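How far along its path does the saddle point of this azide and alkyne step lie, and does the step go with its class?

Let us begin at the reactant end of the path, before any bond has started to change, with the two molecules on the left of this scheme: `CSc1ccc([N:3]=[N+:2]=[N-:1])cc1.CO[C:8]#[CH:6]>>CO[c:8]1[n:1][n:2][n:3](-c2ccc(SC)cc2)[cH:6]1`. The step drawn here, read from left to right, is a 1,3-dipolar cycloaddition of an azide to an alkyne.

Take the azide. It is a chain of three nitrogens. N3 is the inner end of that chain and carries a benzene ring. N2 is the middle atom and bears the formal positive charge. N1 is the outer end, bears the formal negative charge and has no substituent. On the benzene ring, the position para to N3 bears a methylthio group, a sulfur with a methyl group on it.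

Now the alkyne. Its triple bond joins two carbons. C8 bears a methoxy group, joined through the oxygen. C6 bears a hydrogen, which makes this a terminal alkyne.

Read the two sides of the arrow against each other. Each end of the azide chain meets one end of the alkyne. The new bond N3-C6 forms, joining the nitrogen that carries the benzene ring to the carbon that carries the hydrogen. The new bond N1-C8 forms, joining the bare nitrogen end to the carbon with the methoxy group. Two bonds form, then, and no bond breaks as drawn.

Three bonds already present stay in place and change in character. C6-C8 is a triple bond on the left and a bond of the new ring on the right. N2-N1 and N3-N2 are double bonds on the left and also bonds of that aromatic ring on the right.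

The product on the right is a triazole, a ring of five atoms: three nitrogens and two carbons. Walking round it gives N3, N2, N1, C8, C6 and back to N3. The benzene ring stays on N3, the methoxy group on C8 and the hydrogen on C6, while N1 and N2 carry no substituent.

The thing to look at now is the pair of new bonds at the saddle point.

Energies are electronic, at B3LYP-D3(BJ)/def2-SVP in the gas phase, counted from the complex of the two partners; how far a bond has come means the share made of its change in Wiberg bond order between the path's two ends. 20.6 kcal/mol up to the saddle point, -74.3 kcal/mol from end to end of the path. At the saddle point N3-C6 measures 2.21 Å (bond order 0.26) and N1-C8 measures 2.25 Å (bond order 0.26). On the mean the two forming bonds have come 21% of their way at the saddle point; the 153 steps of its class computed alike show a median of 22%, eight of ten between 21% and 24%: this step lies at the lower edge of that span, within a point of its end. Cut in two at their median reaction energy, -66.5 kcal/mol, these steps stand so: the more downhill half has its saddle points at a median of 21%, the other half at 22%: within a point of each other: in this class the two halves do not part; this step is of the more downhill half. Beside two other classes computed alike, from the most downhill on, each with its median reaction energy and the median of how far the bonds have come at its saddle points: this step's own class, 153 steps: -66.5 kcal/mol, 22%; 96 steps of the kind a Wolff rearrangement: -23.2 kcal/mol, 40%; 75 steps of the kind a 1,3-dipolar cycloaddition of nitrous oxide to an alkene: +0.9 kcal/mol, 42%. Within 2 points of the median of this step's class: there lie eight of ten or more of its steps, and so much a next step of the class has to allow for. At the more reliable ωB97M-V/def2-TZVP the median reaction energy for the Wolff rearrangement would be about -33 kcal/mol in place of -23.2 kcal/mol. At ωB97M-V/def2-TZVP the median reaction energy for the 1,3-dipolar cycloaddition of nitrous oxide to an alkene would be about -5 kcal/mol in place of +0.9 kcal/mol, so over half of the steps counted for it are downhill, not uphill.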